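`O=[C:3]1[O:6][CH2:1][CH:2]=[CH:5][C@H:4]1C(F)(F)F>>O=[C:3]=[O:6].FC(F)(F)/[CH:4]=[CH:5]/[CH:2]=[CH2:1]`

`O=[C:3]1[O:6][CH2:1][CH:2]=[CH:5][C@H:4]1C1CC1>>O=[C:3]=[O:6].C1CC1/[CH:4]=[CH:5]/[CH:2]=[CH2:1]`

Each of the two reactions drawn here, read from left to right, is a retro-hetero-Diels-Alder loss of carbon dioxide from a 3,6-dihydro-2-pyranone to a diene.

The single change between the two structures is the group on C4: the trifluoromethyl member carries a trifluoromethyl group there, and the cyclopropyl member carries a cyclopropyl group, attached through one of its ring carbons. Each reactant is a six-membered lactone whose ring runs through C3, O6, C1, C2, C5 and C4. C3 is the carbonyl carbon and bears an exocyclic oxygen, O6 is the ring oxygen, and C1 is a methylene carbon. C2 and C5 share the ring's double bond, and C4 is a stereocentre bearing one hydrogen and the varied group. In both members two ring bonds break, C4-C3 and C1-O6, and no bond forms between atoms that were unbonded. Among the atoms that remain linked, C4-C5, C2-C1 and O6-C3 each rise to a double bond, and C5-C2 drops to a single bond. The varied group stands directly on C4, a reacting atom that loses its bond to C3. The products are carbon dioxide, made up of C3, O6 and the exocyclic oxygen, and an open-chain diene running C1, C2, C5, C4, with a methylene end at C1 and the varied group at C4.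

One set of geometries, from B3LYP-D3(BJ)/def2-SVP, serves both levels; the numbers compared are electronic energies in the gas phase; at 1.0 kcal/mol or less a gap counts as too close to call; for either member a barrier is the height above the reactant at its lowest located minimum.

The barriers at B3LYP/def2-SVP are 40.9 kcal/mol for the trifluoromethyl member and 39.3 kcal/mol for the cyclopropyl member: the cyclopropyl member has the lower barrier, by 1.6 kcal/mol.

At B3LYP-D3(BJ)/def2-SVP the calculation gives 40.8 kcal/mol for the trifluoromethyl member and 38.8 kcal/mol for the cyclopropyl member: the two lie 2.0 kcal/mol apart, and the cyclopropyl member has the lower barrier.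

Between B3LYP/def2-SVP and B3LYP-D3(BJ)/def2-SVP the two barriers move by -0.1 kcal/mol (the trifluoromethyl member) and -0.5 kcal/mol (the cyclopropyl member); with its sign, as the cyclopropyl member's barrier less the trifluoromethyl member's, the gap reads -1.6 kcal/mol and then -2.0 kcal/mol: a move of 0.4 kcal/mol.

For the 387 pairs counted in this class, which 306 reactions make up, the sizes of the moves have these medians: 0.9 kcal/mol for a barrier, 0.4 kcal/mol for a gap; for eight of ten gaps the move is 1.0 kcal/mol or less; of the 253 pairs whose gap is called at B3LYP/def2-SVP, the order at B3LYP-D3(BJ)/def2-SVP is the same in 236, the reverse in none and too close to call in 17; this pair is among those counted.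

With a further pair of the class in view, carry the gap over from B3LYP/def2-SVP to B3LYP-D3(BJ)/def2-SVP unchanged and allow 1.0 kcal/mol, which covers eight cases of ten; against a gap's 0.4 kcal/mol, a barrier's own median move is 0.9 kcal/mol: twice as much or more; how true either level is lies outside these numbers.

This pair's own move of the gap, 0.4 kcal/mol, lies within the 1.0 kcal/mol that covers eight cases of ten; the cyclopropyl member has the lower barrier at B3LYP/def2-SVP and at B3LYP-D3(BJ)/def2-SVP alike: the order holds.

How often such an estimate holds was counted on some computed cases of the class; for further cases it may hold less often.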